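A: The forecaster could see the structures, the bonds that change, the level, the medium and the question asked, and it could see no number from the calculation. The drawing is `CC[C@:5]1(c2ccccn2)[CH2:6][C:9](=O)[O:4]1>>CC[C:5](c1ccccn1)=[CH2:6].O=[C:9]=[O:4]`.

B: What does that drawing hold?

A: The step drawn here, read from left to right, is a loss of carbon dioxide from a beta-lactone ([2+2] cycloreversion to an alkene).

B: Read me the ring on the left.

A: The ring has four members. Its atoms are C5, C6, C9 and O4. C5 carries an ethyl group and a pyridyl ring, C6 is a methylene, and C9 carries the carbonyl oxygen. C6-C9 and C5-O4 break. C6-C5 rises to a double bond in the alkene, and O4-C9 rises to a double bond in the carbon dioxide.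

B: So what did the forecaster make of the cost?

A: The forecaster reasoned that the barrier would be set by breaking two sigma bonds before the new pi bonds had formed. It expected that cost to be offset in part by the opening of the ring and the stability of carbon dioxide.

B: And the groups on C5?

A: The forecaster thought that the stretched C5-O4 would put cationic character on C5. It expected the ethyl group and the pyridyl ring to stabilize that character, though the ring nitrogen should blunt the effect slightly. The forecaster concluded that the barrier would sit under that of the unsubstituted parent.

B: What geometry would go with that?

A: The forecaster expected C5-O4 to be the more stretched of the two ring bonds, with C6-C9 stretched less. It guessed a length for each. The forecaster concluded that the transition state would be central, between early and late.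

B: Then the calculation. How high does the path go?

A: Barriers are counted from the minimum at the reactant end of the path; unless something else is named they are given in electronic energy, in the gas phase, at ωB97X-D/def2-TZVP//B3LYP-D3(BJ)/def2-SVP. For this step the calculation gives a 38.9 kcal/mol barrier in electronic energy above the minimum at the reactant end of the path at ωB97X-D/def2-TZVP//B3LYP-D3(BJ)/def2-SVP in the gas phase. The blind forecast of 34.0 kcal/mol for the barrier in electronic energy above the minimum at the reactant end of the path at ωB97X-D/def2-TZVP//B3LYP-D3(BJ)/def2-SVP in the gas phase came out 4.9 kcal/mol too low.

B: And the energy of the whole step?

A: Across the step as drawn the computed profile shows a reaction energy in electronic energy between the minima at the two ends of the path at ωB97X-D/def2-TZVP//B3LYP-D3(BJ)/def2-SVP in the gas phase that comes to -9.5 kcal/mol.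

B: Now the two ring bonds, one at a time. What happens to C6-C9?

A: In the optimised structures the path runs from C6-C9 at 1.52 Å at the reactant end of the path to C6-C9 at 1.70 Å at the transition state. The forecast of 1.90 Å for C6-C9 came out 0.20 Å too long.

B: And C5-O4?

A: The same path has C5-O4 at 1.48 Å at the reactant end of the path and then C5-O4 at 2.28 Å at the transition state. The forecast of 2.05 Å for C5-O4 came out 0.23 Å too short.

B: Lengths are one measure. How far have the bonds come by bond order?

A: The charges are IAO charges and the bond orders are of Wiberg's kind, in the IAO basis, at B3LYP-D3(BJ)/def2-SVP. The saddle point shows a bond order of 0.66 for C6-C9 at the transition state and a bond order of 0.14 for C5-O4.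

B: And the two bonds that take on order?

A: For those the same structure has a bond order of 1.19 for C6-C5 and a bond order of 1.48 for O4-C9.

B: In what sequence does all this happen?

A: Along the path the bonds change in one stage. Along the path C5-O4 changes before C6-C9.

B: Where on the path does that leave the saddle point as a whole?

A: C6-C9 has covered 31% of the way to its product bond order at the transition state, and C5-O4 has covered 84% of the way to its product bond order. On average the two breaking bonds stand at 57% of their change in bond order. The blind forecast that the transition state would be central holds: the saddle point is central.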